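`O=[C:7]1[O:4][CH2:3][C@H:1]1c1ccccn1`

A pyridine ring sits on C1, right beside the lactone's carbonyl carbon C7, and a methylene carbon, C3, sits next to the ring oxygen O4: `O=[C:7]1[O:4][CH2:3][C@H:1]1c1ccccn1>>O=[C:7]=[O:4].c1ccc([CH:1]=[CH2:3])nc1`. The step drawn here, read from left to right, is a loss of carbon dioxide from a beta-lactone ([2+2] cycloreversion to an alkene). The starting lactone is a single molecule with a ring of four atoms, three carbons and one oxygen. Its pyridine is attached through the ring carbon next to the nitrogen, which places that nitrogen two bonds away from C1. C1 bears one hydrogen and is drawn as a stereocentre; C3 bears two hydrogens. On the right stand two separate molecules. One is carbon dioxide, `O=[C:7]=[O:4]`, built from C7, O4 and the lactone's carbonyl oxygen. The other is the vinylpyridine `[CH2:3]=[CH:1]c1ccccn1`, whose vinyl group is made of C1 and C3, with C3 as the methylene end. C1 is an alkene carbon there and carries no stereo mark. Two bonds break: C1-C7, the link between the pyridine-bearing carbon and the carbonyl carbon, and C3-O4, the link between the methylene carbon and the ring oxygen. No bond joins a new pair of atoms. C1-C3 rises to a double bond, the alkene of the vinylpyridine. O4-C7 rises to a double bond, the second carbon-oxygen double bond at C7. Throughout this class one molecule becomes two; geometries, harmonic frequencies and energies are all computed at B3LYP-D3(BJ)/def2-SVP in the gas phase; the two reaction energies told here are taken between the separate, relaxed molecules of the two sides, as the product side's energy less the reactant side's; each species counts as an ideal gas at 1 atm, 298.15 K. This step's reaction energy: -13.0 kcal/mol in electronic energy, -26.3 kcal/mol in free energy; the correction is -13.3 kcal/mol. By itself the entropy term is -11.2 kcal/mol: each of the two products has translation and rotation of its own, where the one reactant had a single share; zero-point energy and thermal enthalpy make up the other -2.1 kcal/mol of the correction. Over 8,144 computed steps of every class in which one molecule becomes two (up to 24 non-hydrogen atoms), the correction has a median of -15.1 kcal/mol, and four in five lie between -17.1 kcal/mol and -13.3 kcal/mol; so a step of no known class is estimated by its electronic reaction energy less 15.1 kcal/mol, with 2.0 kcal/mol as the margin. The margin is too narrow for some kinds of splitting, though, which take off about 18 kcal/mol. Narrowed to this class (172 counted steps) the median correction is -13.4 kcal/mol and four in five fall between -14.3 kcal/mol and -13.1 kcal/mol; the step told here stands inside that range. The finer rule puts the reaction energy in free energy of a further step of the class at its electronic reaction energy less 13.4 kcal/mol, margin 0.9 kcal/mol (how far that range reaches from its median); the margins told here describe the correction's spread, not the reaction energy's accuracy. On this step the coarser rule gives -28.1 kcal/mol against -26.3 kcal/mol computed: 1.8 kcal/mol apart, inside the coarser rule's margin of 2.0 kcal/mol. By the class's rule the estimate is -13.0 kcal/mol less 13.4 kcal/mol, or -26.4 kcal/mol: a gap of 0.1 kcal/mol to the computed -26.3 kcal/mol, inside that rule's margin of 0.9 kcal/mol; here the class's rule comes nearer.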